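Look at what the forecaster had in front of it, and at what it lacked. It had the structures, the bonds that change, the level and the medium. It had no number from the calculation: no energy, no length, no bond order. You get the same view now: `CO[Si](OC)(OC)/[CH:1]=[CH:8]/[CH2:3][O:2][CH:5]=[CH2:4]>>CO[Si](OC)(OC)[C@@H:1]([CH2:4][CH:5]=[O:2])[CH:8]=[CH2:3]`. The step drawn here, read from left to right, is a Claisen-type [3,3]-sigmatropic rearrangement of an allyl vinyl or allyl aryl ether, sulfide or amine.

What can you read off the drawing? C1 carries the trimethoxysilyl group and is double-bonded to C8. C8 is joined to C3, C3 to O2, O2 to C5, and C5 is double-bonded to C4. Which bonds must change? C4-C1 forms and O2-C3 breaks. C5-O2 rises to a double bond, and so does C3-C8. C4-C5 drops to a single bond, and so does C8-C1. The reacting atoms make a ring of six, and the shape in question is a boat: the six atoms lie roughly as in the boat form of cyclohexane, not as in its chair form.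

So how high should such a step be? The forecaster reasoned that a boat would suffer eclipsing across the forming and breaking bonds. It expected poorer overlap between the two allylic fragments than in a chair. The forecaster judged that the barrier would therefore sit above the chair value. It argued that the chair value would already be raised since the reactant was a stable ether.

And the lengths at the saddle point? The forecaster reasoned that the trimethoxysilyl group on C1 would slightly slacken the forming side. It pictured C4-C1 as the longer contact. O2-C3 should be the shorter one, stretched but short of broken. Where on the path would the saddle point lie? The forecaster assumed that forming and breaking would run roughly in step, and that the transition state would be central, neither early nor late.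

Now to the calculation. Unless the sentence names something else, read every energy as free energy (harmonic, 1 atm) at ωB97X-D/def2-TZVP on geometries from B3LYP-D3(BJ)/def2-SVP in the gas phase and every barrier as measured from the reactant at its lowest located minimum. What does the step cost you? The calculation gives a barrier of 37.7 kcal/mol at ωB97X-D/def2-TZVP//B3LYP-D3(BJ)/def2-SVP in the gas phase, in free energy (harmonic, 1 atm), above the reactant at its lowest located minimum. The blind forecast of 36.0 kcal/mol for the barrier in free energy (harmonic, 1 atm) above the reactant at its lowest located minimum at ωB97X-D/def2-TZVP//B3LYP-D3(BJ)/def2-SVP in the gas phase was 1.7 kcal/mol too low, which counts as a hit. Beyond the saddle point lies the aldehyde, with a -15.2 kcal/mol reaction energy at ωB97X-D/def2-TZVP//B3LYP-D3(BJ)/def2-SVP in the gas phase, in free energy (harmonic, 1 atm), between the reactant and the product, each at its lowest located minimum.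

Next, the geometry. The saddle point carries a single imaginary frequency of 392i cm-1. On the forming side, the path closes with C4-C1 at 1.55 Å at the product end of the path, and the optimised saddle structure has C4-C1 at 2.44 Å at the transition state. The forecast of 2.28 Å for C4-C1 was 0.16 Å too short. The breaking side opens with O2-C3 at 1.42 Å at the reactant end of the path, and the same saddle structure has O2-C3 at 2.00 Å at the transition state. The forecast of 1.96 Å for O2-C3 was 0.04 Å too short, which counts as a hit.

How far have the bonds come? By bond order is meant the Wiberg bond order in the IAO basis, by charge the IAO charge, at B3LYP-D3(BJ)/def2-SVP. The saddle structure shows a bond order of 0.28 for C4-C1 at the transition state and a bond order of 0.37 for O2-C3. Turn to the bonds that are gaining double-bond character, and you find a bond order of 1.44 for C5-O2 and a bond order of 1.42 for C3-C8. The two old double bonds stand at a bond order of 1.50 for C4-C5 and a bond order of 1.50 for C8-C1. C4-C1 has covered 29% of the way to its product bond order, and O2-C3 has covered 61% of the way to its product bond order. On average the two forming and breaking bonds stand at 45% of their change in bond order. At the transition state, O2-C3 is further along than C4-C1. Forming and breaking are thus less in step than the forecaster assumed. The path has a single stage. The blind forecast that the transition state would be central holds: the saddle point is central.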